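How far can the median barrier of a class stand in for the barrier of one of its members? The question is put here to a single rearrangement, `N[c:5]1[nH][cH:8][c:6](O)[cH:3]1>>N[C:5]12N[CH:8]1[C:6](O)=[CH:3]2`. The reactant `N[c:5]1[cH:3][c:6](O)[cH:8][nH]1` is a five-membered ring of four carbon atoms and one nitrogen atom. C5 carries an amino group and is joined to the ring nitrogen and to C3. C6 carries a hydroxyl group and lies between C3 and C8. C8 is the other carbon neighbour of the ring nitrogen. In the product `N[C:5]12[CH:3]=[C:6](O)[CH:8]1N2` a bond runs across the ring: C5-C8 forms. C5 and C8 were both joined to the nitrogen atom beforehand, so the new bond closes a three-membered ring with that nitrogen, and on its other side a four-membered ring of C5, C3, C6 and C8. Within the four-membered ring the drawing keeps one double bond, between C6 and C3. The molecule stays in one piece, and the drawings break no bond outright. At the transition state C5 and C8 form a ring of three atoms with the ring nitrogen, while the reacting atoms C5, C3, C6 and C8 form the four-membered ring.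

What do the members share? What makes these reactions one class: C5-C8 forms, and C6-C8 and C6-C3 and C5-C3 change their bond order; one reactant molecule; the RGD1 data set, computed anew at B3LYP-D3(BJ)/def2-SVP. Nothing else is shared by rule. The numbers of the class are counted over the 37 reactions of this class from the RGD1 data set that we have computed anew, each with a path of our own that joins its two ends.

Before the numbers of the class are used, their footing has to be named: energies are given in electronic energy at ωB97M-V/def2-TZVP//B3LYP-D3(BJ)/def2-SVP in the gas phase, unless something else is named, and a barrier is counted from the minimum at the reactant end of the path. The first thing to ask of such a card is how close it comes when it is tried on its own members. That trial gives a mean absolute error of 6.6 kcal/mol for the card's own estimate of the barrier in electronic energy (the median of the other members), each member left out in turn. This figure describes the card as a tool.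

Where does the class lie? Its anchor is a median barrier of the class of 84.2 kcal/mol in electronic energy above the minimum at the reactant end of the path. Toward the bottom of the spread stands a 10th-percentile barrier of the class of 80.1 kcal/mol. The energy change between the two ends is described by a median reaction energy of the class of 66.3 kcal/mol in electronic energy.

What does the card say for the aminohydroxy compound drawn above, when that compound is kept out of the count? For the climb, the class card's estimate of 84.4 kcal/mol for the barrier in electronic energy above the minimum at the reactant end of the path at ωB97M-V/def2-TZVP//B3LYP-D3(BJ)/def2-SVP in the gas phase, made without this reaction, came out 3.5 kcal/mol too high. The estimate is a statistic taken from other reactions; the path of this reaction itself supplies the reference value. The saddle point located on that path yields a barrier of 80.9 kcal/mol in electronic energy above the minimum at the reactant end of the path at ωB97M-V/def2-TZVP//B3LYP-D3(BJ)/def2-SVP in the gas phase. The bicyclic product is reached with a reaction energy of 68.2 kcal/mol in electronic energy between the minima at the two ends of the path at ωB97M-V/def2-TZVP//B3LYP-D3(BJ)/def2-SVP in the gas phase. As for the place of the summit between the two minima, the saddle point is central.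

The same test can be made on geometry. How long is the closing bond at the summit? Across the class the calculations find a median C5-C8 length of 1.88 Å at the transition states of the class, bracketed by a 10th-percentile C5-C8 length of 1.85 Å and a 90th-percentile C5-C8 length of 1.94 Å. For the distance in this reaction, the class card's estimate of 1.89 Å for C5-C8 at the transition state, made without this reaction, came out 0.06 Å too long. The optimised saddle point itself has C5-C8 at 1.83 Å at the transition state.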